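I look at `C[CH:3]1[CH2:4][O:5][CH2:8][CH:1]1N` through the forecaster's eyes. The forecaster pictured a single cyclic reshuffle of six atoms and expected no charged intermediate. I note what the drawing demands. The ring is a five-membered ether. It bears a methyl group on C3 and an amino group on C1. The products are `N[CH2:1][CH:8]=[O:5]` and `C[CH:3]=[CH2:4]`. H8 has to leave C8 and arrive on C1. C1-C3 breaks. C4-O5 breaks. C8-O5 rises to a double bond, and C3-C4 rises to a double bond.

How high would the climb be? The forecaster reasoned that the cost depends on how much bond breaking is paid before the new double bonds repay it. It thought the amino group would ease the change at C1. It thought the methyl group would help the developing alkene. The forecaster judged the carbonyl at C8 to be a thermodynamic sink. Still, the forecaster argued that cleaving two ring bonds should demand plenty of thermal energy, and it guessed the barrier on that reasoning.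

What about the geometry? The forecaster expected the hydrogen transfer to be roughly midway, with C8-H8 clearly stretched. It expected C1-C3 to be elongated yet still partly intact, since it thought the carbon-carbon cleavage would trail the hydrogen motion slightly. From that balance the forecaster concluded that the transition state would sit centrally between the two ends.

Now I walk through the computed structure. I begin with the hydrogen. The optimised reactant has C8-H8 at 1.10 Å at the reactant end of the path. At the saddle point I find C8-H8 at 1.18 Å at the transition state. On this distance, the forecast of 1.35 Å for C8-H8 is 0.17 Å longer than the calculated value. The receiving side comes next, and C8-H8 at the transition state, 1.18 Å, is shorter than C1-H8, 1.81 Å.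

I move to the ring bonds. The starting structure shows C1-C3 at 1.54 Å at the reactant end of the path. The saddle point has C1-C3 at 2.62 Å at the transition state. The forecast of 2.20 Å for C1-C3 is 0.42 Å shorter than the calculated value. The ether bond is the other one to check, with C4-O5 at 1.42 Å at the reactant end of the path and then C4-O5 at 2.47 Å at the transition state.

Lengths are one view. I want bond orders too. A word on definitions: bond orders are Wiberg bond orders in the IAO basis and charges are IAO charges, at B3LYP-D3(BJ)/def2-SVP. For the two ring bonds, the bond order of C4-O5 at the transition state, 0.12, and that of C1-C3, 0.12, are about the same. In terms of progress, C1-C3 has covered 88% of the way to its product bond order at the transition state, and C4-O5 has covered 88% of the way to its product bond order. For the hydrogen, C8-H8 has covered 23% of the way to its product bond order, and C1-H8 has covered 16% of the way to its product bond order. As for the sequence, along the path C8-H8 lags behind C1-C3. The forecaster's guess that the carbon-carbon cleavage would trail the hydrogen motion does not hold. I also check the shape of the route, and the path runs in one stage. The vibration at the saddle point is a single imaginary frequency of 207i cm-1.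

Where does that leave the saddle point between its two ends? Averaged over the set, the four forming and breaking bonds have made 54% of their change in bond order on average at the transition state. Concerning the position, the blind forecast that the transition state would be central holds: the transition state is central.

Only the energy is left. I fix the convention: what follows is electronic energy at ωB97M-V/def2-TZVP on geometries from B3LYP-D3(BJ)/def2-SVP in the gas phase wherever nothing else is named, with each barrier counted from the minimum at the reactant end of the path. The fragmentation costs a 22.4 kcal/mol reaction energy in electronic energy between the minima at the two ends of the path at ωB97M-V/def2-TZVP//B3LYP-D3(BJ)/def2-SVP in the gas phase. The geometry method alone yields a barrier in electronic energy above the minimum at the reactant end of the path at B3LYP-D3(BJ)/def2-SVP in the gas phase that comes to 71.5 kcal/mol. The climb I care about is a barrier in electronic energy above the minimum at the reactant end of the path at ωB97M-V/def2-TZVP//B3LYP-D3(BJ)/def2-SVP in the gas phase that comes to 77.4 kcal/mol. With regard to that height, the blind forecast of 58.0 kcal/mol for the barrier in electronic energy above the minimum at the reactant end of the path at ωB97M-V/def2-TZVP//B3LYP-D3(BJ)/def2-SVP in the gas phase lies 19.4 kcal/mol under the calculated value.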